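`CC(=O)O[C+]([CH:2]=[CH2:5])[CH:7]=[CH2:3]>>CC(=O)OC1=[CH:7][CH2:3][CH2:5][CH+:2]1` and `c1cc([C+]([CH:2]=[CH2:5])[CH:7]=[CH2:3])co1>>c1cc(C2=[CH:7][CH2:3][CH2:5][CH+:2]2)co1`.

One class holds both reactions shown: taken from left to right as drawn, either one is a 4 pi electrocyclic ring closure of a pentadienyl cation.

The single change between the two structures is one group: an acetoxy group in the acetoxy member, a 3-furyl ring in the 3-furyl member. On the left-hand side of each reaction stands an open chain of five carbons, running C5, C2, a central carbon, C7, C3, with the positive charge drawn on the central carbon and a vinyl arm on either side of it. On the right-hand side stands a ring of five carbons, with the positive charge drawn on C2. The right-hand side has one bond that the left-hand side lacks: C5-C3, the new bond that closes the ring. C5-C2 drops to a single bond, and C7-C3 drops to a single bond. The bond between the central carbon and C7 is drawn single on the left-hand side and double on the right-hand side. The changed group stands on the central carbon on both sides, the acetoxy group joined through its single-bonded oxygen, the 3-furyl ring through a ring carbon. That central carbon is next to C2 and C7. The group's attaching atom is two bonds from C2 and C7, and three bonds from C3 and C5.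

Lower means more negative or less positive, and a lower member is named only where the two differ by more than 1.0 kcal/mol; the four reaction energies are electronic energies, computed for the gas phase; the same structures, those optimised at B3LYP-D3(BJ)/def2-SVP, are used at both levels; one definition serves both members: right-hand side less left-hand side, taken between the reactant and the product, each at its lowest located minimum.

At B3LYP/def2-SVP, -9.2 kcal/mol is computed as the reaction energy of the acetoxy member, -8.1 kcal/mol as that of the 3-furyl member; the acetoxy member's reaction energy is the lower of the two, by 1.1 kcal/mol.

For the reaction energy at B3LYP-D3(BJ)/def2-SVP the calculation returns -9.5 kcal/mol for the acetoxy member and -7.4 kcal/mol for the 3-furyl member: the acetoxy member is lower in reaction energy by 2.1 kcal/mol.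

The difference, the 3-furyl member's reaction energy less the acetoxy member's, is itself a reaction energy: that of a formal exchange, the 3-furyl member's reaction run forwards and the acetoxy member's run backwards.

Putting B3LYP-D3(BJ)/def2-SVP in place of B3LYP/def2-SVP shifts the acetoxy member's reaction energy by -0.3 kcal/mol and the 3-furyl member's by +0.7 kcal/mol; the difference reads +1.1 kcal/mol at B3LYP/def2-SVP and +2.1 kcal/mol at B3LYP-D3(BJ)/def2-SVP and so changes by 1.0 kcal/mol.

In this class, where 48 pairs of 35 reactions are counted, signs aside, the median is 0.7 kcal/mol for a reaction energy's shift and 0.4 kcal/mol for a difference's change, and 0.8 kcal/mol bounds the change in eight pairs out of ten; ranking is possible at B3LYP/def2-SVP for 46 pairs: at B3LYP-D3(BJ)/def2-SVP the ranking comes out the same in 46, opposite in none, too close to call in none; this pair is one of the pairs counted for the class.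

For a pair of the class that was not counted, no correction is applied: the difference at B3LYP/def2-SVP is taken over at B3LYP-D3(BJ)/def2-SVP, and eight times out of ten that misses by 0.8 kcal/mol or less; the lower member stays the lower in 46 of 46 pairs that can be ranked; for a single reaction energy the median shift is 0.7 kcal/mol: above a difference's 0.4 kcal/mol, yet under twice that; the accuracy of either level is not what these counts test.

For this pair the rule is off by 1.0 kcal/mol, a miss outside the 0.8 kcal/mol that covers eight pairs in ten; the acetoxy member stays the lower member, at B3LYP/def2-SVP and at B3LYP-D3(BJ)/def2-SVP.

How often such an estimate holds was counted on some computed cases of the class; for further cases it may hold less often.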